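Which bonds have to be made and broken in `C/[N:7]=[C:8](\C)[O:1][C:9](=O)c1cccc(Cl)c1>>C[N:7]([C:8](C)=[O:1])[C:9](=O)c1cccc(Cl)c1`? As drawn, from left to right, this step is a Mumm rearrangement. You can read the answer off the two sides: N7-C9 forms and O1-C9 breaks, so C9 passes from O1 to N7. What do you have on the reactant side? It is an open-chain molecule built around C8, which carries a methyl group, a double bond to N7 and a single bond to O1. N7 has a methyl group of its own. O1 links C8 to C9, and C9 is a carbonyl carbon attached to a benzene ring with a chlorine meta to that attachment. And on the product side? N7 has three carbon partners: its methyl group, C8 and C9. The product is an open-chain molecule in which C8 and C9 are both carbonyl carbons, so N7 carries an acetyl group and a chlorobenzoyl group. What happens at C8? C8-O1 rises to a double bond, which makes O1 the carbonyl oxygen of the acetyl group, and C8-N7 drops to a single bond. No atom on either side carries a formal charge.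

By reaction energy is meant the difference between the reactant and the product, each at its lowest located minimum; electronic energies in the gas phase are used throughout; only the level of the energy changes: the geometries are those of B3LYP-D3(BJ)/def2-SVP. From B3LYP/def2-SVP to B3LYP-D3(BJ)/def2-SVP this step's reaction energy goes from -13.3 kcal/mol to -15.9 kcal/mol: a shift of -2.6 kcal/mol. Within the class, over 147 counted steps, the same change of level shifts the reaction energy by -2.5 kcal/mol in the median, by -3.3 kcal/mol to -1.1 kcal/mol in eight of ten; this step, one of those counted, lies inside that span. For a further step in this class, the estimate of the reaction energy at B3LYP-D3(BJ)/def2-SVP is the value at B3LYP/def2-SVP less 2.5 kcal/mol, usually to within 1.4 kcal/mol, that span's farthest reach from its median; that margin is on the change of level alone. Applied to this step, the rule turns -13.3 kcal/mol into -15.8 kcal/mol (less 2.5 kcal/mol); at B3LYP-D3(BJ)/def2-SVP the calculation gives -15.9 kcal/mol; 0.1 kcal/mol apart, inside the margin.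

How often such an estimate holds was counted on some computed cases of the class; for further cases it may hold less often.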